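`N#CCC[C@:7]1([Cl:8])[N:5]=[N:3]1`

Look at C7-N5 and C7-N3 in `N#CCC[C@:7]1([Cl:8])[N:5]=[N:3]1>>N#CCC[C:7][Cl:8].[N:5]#[N:3]`: which of them have to go?

The step drawn here, read from left to right, is a loss of dinitrogen from a diazirine to a carbene.

What do you have on the left? The diazirine `N#CCC[C:7]1([Cl:8])[N:5]=[N:3]1`: a three-membered ring of C7, N5 and N3, with a double bond between N5 and N3. C7 is the ring's one carbon, and it carries two groups outside the ring: the chlorine Cl8 and a chain of two methylene groups ending in a cyano group. And on the right? You have two separate molecules. One is the carbene `N#CCC[C:7][Cl:8]`, where C7 has two neighbours, Cl8 and the chain carbon. The other is dinitrogen, `[N:5]#[N:3]`, made of N3 and N5. Which bonds are gone? Both, C7-N5 and C7-N3, and the ring with them. Which are new? No pair of atoms gains a bond it lacked, but N5-N3, drawn double in the ring, is drawn triple in dinitrogen.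

The comparison is of electronic energies in the gas phase; reaction energies are differences between the separate, relaxed molecules of the two sides; the two levels differ in how the energy is computed, not in the structures: the geometries are those of B3LYP-D3(BJ)/def2-SVP.

At B3LYP/def2-SVP this step's reaction energy is 11.2 kcal/mol; at B3LYP-D3(BJ)/def2-SVP it is 14.2 kcal/mol: the reaction energy shifts by +3.0 kcal/mol.

In this class, with 107 steps counted, shifts run from +2.5 kcal/mol to +4.5 kcal/mol in eight cases of ten, with a median of +3.3 kcal/mol; among those counted, this step lies inside that span.

For a further step of this class, the estimate of the reaction energy at B3LYP-D3(BJ)/def2-SVP is the value at B3LYP/def2-SVP plus 3.3 kcal/mol, usually to within 1.2 kcal/mol, that span's farthest reach from its median; it is the shift's spread that the margin measures: how near either level comes to the true value is another matter.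

Applied to this step, the rule turns 11.2 kcal/mol into 14.5 kcal/mol (plus 3.3 kcal/mol); at B3LYP-D3(BJ)/def2-SVP the calculation gives 14.2 kcal/mol; the two values lie 0.3 kcal/mol apart, inside the margin.

How often such an estimate holds was counted on some computed cases of the class; for further cases it may hold less often.

B3LYP-D3(BJ)/def2-SVP puts this step's reaction energy too high: on the same geometries ωB97M-V/def2-TZVP gives +8.4 kcal/mol.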